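You can read a good deal off the drawing, so start there. In `COC[C:5](=[C:1]=[O:2])[C:7](C)=[O:9]`, C5 carries a methoxymethyl group, C1 is the ketene carbon with O2 on it, and C7 carries a methyl group and O9. The partner `[CH2:3]=[O:6]` has only hydrogens on C3, with O6 as its carbonyl oxygen. Here is the whole step as drawn: `COC[C:5](=[C:1]=[O:2])[C:7](C)=[O:9].[CH2:3]=[O:6]>>COC[C:5]1=[C:7](C)[O:9][CH2:3][O:6][C:1]1=[O:2]`. You see that O9-C3 forms and C1-O6 forms. The product `COCC1=C(C)OCOC1=O` holds a six-membered ring.

What is the one change? The second member has a trifluoromethyl group on C3 in place of a hydrogen, as in `FC(F)(F)[CH:3]=[O:6]`. Where does that group sit, relative to the reacting atoms? Directly on C3, an atom that takes up a new bond in this step, with O6 as its neighbour.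

What would you guess from these structures alone? The forecaster reasoned that the trifluoromethyl group would pull electron density from both C3 and O6. That pull should make O6 a poorer donor toward C1, and it should make C3 a much stronger acceptor toward O9. The forecaster judged that attack on the aldehyde carbon would be the more demanding of the two events. The forecaster expected the acceptor effect to dominate and the trifluoromethyl member to have the lower barrier. The forecaster guessed a size for the gap too.

The level is ωB97M-V/def2-TZVP//B3LYP-D3(BJ)/def2-SVP in the gas phase and the energies are given in electronic energy, unless something else is named; a barrier is counted from the separated molecules. On the order of the two barriers, the blind forecast that the trifluoromethyl member would have the lower barrier holds: the barrier in electronic energy above the separated molecules at ωB97M-V/def2-TZVP//B3LYP-D3(BJ)/def2-SVP in the gas phase for the hydrogen member, 4.3 kcal/mol, is higher than that for the trifluoromethyl member, 1.6 kcal/mol. The blind forecast of 3.0 kcal/mol for the gap by which the trifluoromethyl member would lie below the other, both barriers taken in electronic energy above the separated molecules at ωB97M-V/def2-TZVP//B3LYP-D3(BJ)/def2-SVP in the gas phase, came out 0.3 kcal/mol too large, which counts as a hit. Set the members side by side and the barrier in electronic energy above the separated molecules at ωB97M-V/def2-TZVP//B3LYP-D3(BJ)/def2-SVP in the gas phase of the trifluoromethyl member lies 2.7 kcal/mol below that of the hydrogen member.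

Now look at each transition state. The group stands on C3. The bond to ask about then is O9-C3. O9-C3 at the transition state of the hydrogen member, 2.15 Å, is longer than that bond at the transition state of the trifluoromethyl member, 2.01 Å. What about C1-O6, the other forming bond? Note here that bond orders are Wiberg bond orders in the IAO basis, at B3LYP-D3(BJ)/def2-SVP. The two members are about the same in the C1-O6 distance and the mean share of their change in bond order that the two forming bonds have made, all at the transition state.

Now compare the two bonds inside each member. O9-C3 at the transition state of the hydrogen member, 2.15 Å, and C1-O6, 2.15 Å, are about the same, and at the transition state of the hydrogen member, O9-C3 and C1-O6 are about equally far along. C1-O6 at the transition state of the trifluoromethyl member, 2.18 Å, is longer than O9-C3, 2.01 Å. How evenly do the two bonds change in each member? The synchronicity at the transition state of the hydrogen member, 0.97, is larger than that at the transition state of the trifluoromethyl member, 0.78. And where on the path do the transition states stand? The transition state is early in both members. Where does the step end? The reaction energy in electronic energy between the separate, relaxed molecules of the two sides at ωB97M-V/def2-TZVP//B3LYP-D3(BJ)/def2-SVP in the gas phase for the trifluoromethyl member, -33.8 kcal/mol, is higher than that for the hydrogen member, -36.2 kcal/mol.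

Does the O9-C3 distance at the transition state go along with the barrier?

In this pair the lower barrier in electronic energy above the separated molecules at ωB97M-V/def2-TZVP//B3LYP-D3(BJ)/def2-SVP in the gas phase goes with the shorter O9-C3 distance at the transition state.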